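Which bonds have to be made and broken, labelled atom by labelled atom, in `O=c1o[cH:5][cH:2][cH:8][cH:1]1.COC[C:7](C(=O)OC)=[CH2:6]>>COC[C@:7]1(C(=O)OC)[C@@H:1]2C(=O)O[C@@H:5]([CH:2]=[CH:8]2)[CH2:6]1`?

The step drawn here, read from left to right, is a Diels-Alder reaction of a 2-pyrone with an alkene.

What are the two molecules? The pyrone `O=c1[cH:1][cH:8][cH:2][cH:5]o1` is a six-membered ring of five carbons and one oxygen, a lactone. Starting from the carbonyl carbon, the ring runs through C1, C8, C2 and C5 to the ring oxygen, which closes it back onto the carbonyl carbon. Each of these four labelled carbons bears one hydrogen, and the double bonds are drawn at C1-C8 and C2-C5. The alkene `[CH2:6]=[C:7](COC)C(=O)OC` has its double bond at C7-C6.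

What sits at the reacting atoms? C1 is bonded to the lactone carbonyl carbon, and C5 to the ring oxygen. C6 is a methylene end with two hydrogens. C7 bears no hydrogen: it carries a methoxymethyl group and a methyl ester group.

Which atoms are joined? Two bonds form: C1-C7 and C5-C6. The carbon beside the carbonyl thus meets the carbon with the two groups, and the carbon beside the ring oxygen meets the methylene end. No bond breaks as drawn.

What becomes of the double bonds? C1-C8, C2-C5 and C7-C6 each drop to a single bond. C8-C2 rises to a double bond.

What is new in the product `COC[C@@:7]1(C(=O)OC)[CH2:6][C@@H:5]2[CH:2]=[CH:8][C@H:1]1C(=O)O2`? C1 and C5 are now bridgeheads, linked by three bridges of two atoms each: the lactone link, the alkene carbons C8 and C2, and the saturated carbons C7 and C6. C1 and C5 each keep one hydrogen, and C7 now bears four carbon neighbours.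

B3LYP-D3(BJ)/def2-SVP for energies, geometries and harmonic frequencies alike, ideal gases at 298.15 K and 1 atm each; in this class two molecules meet at the saddle point, and barriers count from the separated molecules. From electronic to Gibbs free energy a barrier adds three changes: zero-point energy, thermal enthalpy, and entropy times minus the temperature. In electronic energy 10.6 kcal/mol, in free energy 26.6 kcal/mol: this reaction's correction comes to +16.0 kcal/mol. Two molecules become one unit at the saddle point, so free motion turns into vibration: the entropy term alone comes to +15.1 kcal/mol. Over 34 counted reactions of the class: a median of +15.5 kcal/mol, +14.8 kcal/mol to +16.1 kcal/mol for four in five; here it lies inside that range. For a further reaction of the class: its electronic barrier plus 15.5 kcal/mol, margin 0.7 kcal/mol: enough in at least four of five counted reactions. Here: 26.1 kcal/mol by the sum, 26.6 kcal/mol by the calculation: 0.5 kcal/mol apart, inside the margin.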